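Six atoms carry every change in this rearrangement, and a sceptic begins by counting them. In `FC(F)(F)/[CH:5]=[CH:1]\[O:4][CH2:3][CH:7]=[CH2:6]` the chain runs C5, C1, O4, C3, C7, C6. C5 bears the trifluoromethyl group and is drawn with a double bond to C1. C1 is bonded to the ether oxygen O4. O4 holds the methylene carbon C3. C3 is joined to C7, and C7 is drawn with a double bond to the terminal methylene C6. The two ends of the chain, C5 and C6, are unbonded in the reactant.

What has to happen for an aldehyde to appear? The labelled reaction is `FC(F)(F)/[CH:5]=[CH:1]\[O:4][CH2:3][CH:7]=[CH2:6]>>FC(F)(F)[C@@H:5]([CH2:6][CH:7]=[CH2:3])[CH:1]=[O:4]`. C5-C6 forms. O4-C3 breaks. C1-O4 rises to a double bond, and C3-C7 rises to a double bond. C5-C1 drops to a single bond, and C7-C6 drops to a single bond. At the transition state the reacting atoms form a ring of six atoms.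

Where is the fork, if the list of bonds is the same on both paths? It lies in the shape of that ring. One path goes by the name boat and gives `[CH2:3]=[CH:7][CH2:6][C@@H:5]([CH:1]=[O:4])C(F)(F)F`. The other goes by the name chair and gives `[CH2:3]=[CH:7][CH2:6][C@H:5]([CH:1]=[O:4])C(F)(F)F`. The two products are drawn with opposite configuration at C5, the carbon that holds the trifluoromethyl group, the aldehyde carbon and the new allyl chain. They are mirror images, and the hand drawn is arbitrary: from this achiral reactant, each path gives both enantiomers. Three things are open. How far have the breaking and the forming bond come at each saddle point? How high is each barrier from the common reactant? Does the reaction energy tell the two paths apart?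

Before any bond is judged, the yardstick must be named: the charges are IAO charges and the bond orders are of Wiberg's kind, in the IAO basis, at B3LYP-D3(BJ)/def2-SVP.

Take the boat path to its saddle point. Which of the two sigma bonds has moved further there? In the calculation, O4-C3 is further along than C5-C6 at the boat transition state. How far is that in numbers? By the computed bond orders, O4-C3 has made 62% of its change in bond order at the boat transition state. The carbon with the trifluoromethyl group carries a charge of -0.27 e on C5.

Now the chair path, with the same questions. As for the sequence, at the chair transition state, C5-C6 is less advanced than O4-C3. The optimised structure shows that O4-C3 has made 55% of its change in bond order at the chair transition state. Its substituted carbon has a charge of -0.25 e on C5.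

Where along the way from reactant to product do these saddle points stand? By the bond orders, the transition state is central in both paths.

An energy is needed next, and a sceptic asks what kind of energy it is and from where it is counted. The convention is this: what follows is electronic energy at ωB97M-V/def2-TZVP on geometries from B3LYP-D3(BJ)/def2-SVP in the gas phase wherever nothing else is named, with each barrier counted from the reactant at its lowest located minimum.

How high are the barriers from the common zero? The calculation finds that from the chair path to the boat path the barrier in electronic energy above the reactant at its lowest located minimum at ωB97M-V/def2-TZVP//B3LYP-D3(BJ)/def2-SVP in the gas phase goes up by 4.0 kcal/mol, from 31.5 kcal/mol to 35.5 kcal/mol. On these numbers, the chair path is favoured over the boat path, of the paths computed.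

Do the products separate the paths? For the two sides of the reaction, the reaction energy in electronic energy between the separate, relaxed molecules of the two sides at ωB97M-V/def2-TZVP//B3LYP-D3(BJ)/def2-SVP in the gas phase on the chair path, -18.8 kcal/mol, and that on the boat path, -18.8 kcal/mol, are about the same.

What, then, sets the two transition states apart? A list of what they share comes before that: the two paths are about the same in the share of its change in bond order that C5-C6 has made, the charge on O4, the charge on C3 and the charge on C6, all at the transition state. The bond left to ask about is the one between oxygen and the methylene carbon. Side by side, the share of its change in bond order that O4-C3 has made at the chair transition state, 55%, is smaller than that at the boat transition state, 62%.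

One question remains: what do the barriers look like at the level of the geometries themselves? There, the barrier in electronic energy above the reactant at its lowest located minimum at B3LYP-D3(BJ)/def2-SVP in the gas phase on the chair path, 26.1 kcal/mol, is lower than that on the boat path, 29.1 kcal/mol.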